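Start with what is on the page: `C[C:3](C)([CH:8]=O)[C:2](C)(N)[CH3:5]>>C[C:3](C)=[C:2](C)N.O=[CH:8][CH3:5]`. C8 is the aldehyde carbon, and it hangs on C3. C3 also carries two plain methyl groups and is joined to C2. C2 carries the amino group, one plain methyl group and the methyl group labelled C5. Neither C2 nor C3 carries a hydrogen. On the right of the arrow the one molecule has become two: `C[C:3](C)=[C:2](C)N`, which keeps the amino group on C2, and the small aldehyde `[CH3:5][CH:8]=O`, which keeps the oxygen and the hydrogen on C8.

Now read the atoms across the arrow. The aldehyde carbon changes its carbon neighbour, from C3 on the left to C5 on the right. C5-C8 forms, C2-C5 breaks and C3-C8 breaks, while C2-C3 rises to a double bond. The amino group and the other methyl groups stay where they are drawn. At the transition state the reacting atoms C2, C3, C5 and C8 form a ring of four atoms.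

The forecaster reasoned that a methyl group crossing so tight a ring would be bonded partly to two carbons at once with poor overlap. It guessed a figure for the barrier from that. It argued that the lone pair on the nitrogen would push into C2 and give the moving methyl group carbanion-like character for an attack on the aldehyde carbon. The forecaster expected C5-C8 to change before C3-C8, because the lone pair would favour that attack while C3-C8 was still largely intact. The transition state should lie about midway, since a strong carbon-carbon bond would be traded for a similar one. With methyl transfer followed by cleavage through a single saddle, the path was expected to run in two stages.

Now to the calculation, and first its terms. What follows is electronic energy at B3LYP-D3(BJ)/def2-SVP in the gas phase wherever nothing else is named, with each barrier counted from the minimum at the reactant end of the path. Charges are IAO charges and bond orders are Wiberg bond orders in the IAO basis.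

The three bonds to watch are C5-C8, C2-C5 and C3-C8. At 1% of the stretch of the path in which the bonds change the electronic energy at B3LYP-D3(BJ)/def2-SVP in the gas phase is 25.0 kcal/mol above the minimum at the reactant end of the path, with C5-C8 at 2.44 Å (bond order 0.03), C2-C5 at 1.81 Å (0.88), C3-C8 at 1.52 Å (0.94).

Next comes the top of the climb. How much does the ring of four atoms cost there? The calculation gives a barrier in electronic energy above the minimum at the reactant end of the path at B3LYP-D3(BJ)/def2-SVP in the gas phase that comes to 59.3 kcal/mol. Beside it stands a barrier in electronic energy above the minimum at the reactant end of the path at ωB97M-V/def2-TZVP//B3LYP-D3(BJ)/def2-SVP in the gas phase that comes to 65.3 kcal/mol. The blind forecast of 60.0 kcal/mol for the barrier in electronic energy above the minimum at the reactant end of the path at B3LYP-D3(BJ)/def2-SVP in the gas phase came out 0.7 kcal/mol too high, which counts as a hit.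

Where along the stretch does this top sit? The transition state lies at 39% of the stretch of the path in which the bonds change. As to its place on the path, the blind forecast that the transition state would be central holds: judged by how far the bond changes have come, the transition state is central.

Now compare the bonds at that same point. At the transition state, C5-C8 is further along than C3-C8, and at the transition state, C3-C8 is less advanced than C2-C5.

Do the bonds change together or one after the other? The marks to read are the places where a bond stands at the middle of its change. C5-C8 reaches half of its change at 40% of the stretch of the path in which the bonds change, and C3-C8 reaches half of its change at 72% of that stretch. Along the path C2-C5 changes before C3-C8. The blind forecast that C5-C8 would change before C3-C8 along the path holds: along the path C3-C8 lags behind C5-C8. For the shape of the whole path, the forecast that the path would run in two stages does not hold: along the path the bonds change in one stage.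

Past the top, the bond to keep an eye on is C3-C8, which ties the aldehyde carbon to C3. At 76% of the stretch of the path in which the bonds change the electronic energy at B3LYP-D3(BJ)/def2-SVP in the gas phase is 32.6 kcal/mol above the minimum at the reactant end of the path, with C5-C8 at 1.55 Å (bond order 0.97), C2-C5 at 2.69 Å (0.00), C3-C8 at 1.95 Å (0.42).

The point at 76% of that stretch is not the path's end: its energy stands 22.9 kcal/mol above the minimum at the product end of the path. The calculation finds a reaction energy of 9.7 kcal/mol in electronic energy between the minima at the two ends of the path at B3LYP-D3(BJ)/def2-SVP in the gas phase.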